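In the reaction `N[CH:4](O)[NH:7][CH:1](O)O>>N/[C:4](O)=[NH+:7]/[C-:1](O)O.[H][H]`, C4 bears an amino group, a hydroxyl group and H4, C1 bears two hydroxyl groups and H1, and N7, with one hydrogen of its own, links the two carbons. Sorted by what happens to the bonds, this step stands with steps that start from one molecule, from two public data sets, recomputed alike, in which likewise a hydrogen-hydrogen bond forms, two carbon-hydrogen bonds break and a carbon-nitrogen single bond becomes a double bond. Membership goes by the changing bonds and by which of them share an atom, not by what else the molecule bears; the largest member has 7 non-hydrogen atoms. The reactant is one open-chain molecule with no ring and no formal charge. The atoms H4, C4, N7, C1 and H1 form a chain of five atoms as drawn, with a hydrogen at each end. C4-H4 breaks and C1-H1 breaks in the same step. The two hydrogens leave as one molecule, joined by the new H1-H4 bond, and this dihydrogen is the second product. C4-N7 rises to a double bond. The organic product has this double bond and a pair of formal charges as its new features. N7, which still bears its own hydrogen, carries the positive charge. C1, now bonded to N7 and two hydroxyl oxygens and to no hydrogen, carries the negative charge. C4 now has three neighbours: the amino nitrogen, the hydroxyl oxygen and N7. The two charges stand on adjacent atoms and cancel in the overall count. The geometries come from B3LYP-D3(BJ)/def2-SVP; the barriers, electronic energies in the gas phase, count from the minimum at the reactant end of the path. This step's barrier is 70.5 kcal/mol at B3LYP-D3(BJ)/def2-SVP and 80.7 kcal/mol at ωB97M-V/def2-TZVP: it moves by +10.2 kcal/mol. The class's own record, 49 steps computed alike: a median move of +8.4 kcal/mol, eight of ten from +6.3 kcal/mol to +10.4 kcal/mol: this step lies inside that span. For a next step computed alike expect the barrier at ωB97M-V/def2-TZVP within 2.1 kcal/mol of its barrier at B3LYP-D3(BJ)/def2-SVP plus the class's median: eight of ten or more of the counted steps lay inside. With nothing added this step's barriers at B3LYP-D3(BJ)/def2-SVP and at ωB97M-V/def2-TZVP lie 10.2 kcal/mol apart; the class's median added gives a sum of 78.9 kcal/mol, 1.8 kcal/mol away: within the allowance. This step belongs to the 49 steps counted.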